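Question: how does the addition of `CC(=O)[C:4]#[N+:7][O-:3]` to `[CH2:2]=[CH:9]C(=O)C(F)(F)F` run along its path, where does its transition state lie, and in what order do the new bonds close?

The reacting atoms form a ring of five: C4, N7 and O3 from the one partner, C2 and C9 from the other. The labelled equation is `CC(=O)[C:4]#[N+:7][O-:3].O=C(C(F)(F)F)[CH:9]=[CH2:2]>>CC(=O)[C:4]1=[N:7][O:3][CH2:2][C@H:9]1C(=O)C(F)(F)F`. In `CC(=O)[C:4]#[N+:7][O-:3]` the carbon C4 bears an acetyl group and is drawn with a triple bond to N7, which carries a formal positive charge; O3, with a formal negative charge, ends the chain. In `O=C(C(F)(F)F)[CH:9]=[CH2:2]` the methylene carbon C2 is doubly bonded to C9, and C9 bears the trifluoroacetyl group. Two bonds form: C4-C9 closes between the two substituted carbons, and O3-C2 closes between the oxygen end and the methylene end. Within the partners, C4-N7 drops to a double bond and C9-C2 drops to a single bond. The product `CC(=O)[C:4]1=[N:7][O:3][CH2:2][C@H:9]1C(=O)C(F)(F)F` is a five-membered heterocycle in which the acetyl and the trifluoroacetyl groups stand on neighbouring carbons.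

Three things are open. How high is the climb? Where on the path does the saddle point stand? Do the carbon-carbon and the carbon-oxygen bond close one after the other or side by side?

Two conventions come ahead of the numbers. For the energies, barriers are counted from the complex of the two partners; unless something else is named they are given in electronic energy, in the gas phase, at B3LYP-D3(BJ)/def2-SVP. For the bonds, by bond order is meant the Wiberg bond order in the IAO basis.

The walk begins at the reactant end, and what there is to look at are the two gaps that have to close, the one between C4 and C9 and the one between O3 and C2. In the calculation, at 1% of the stretch of the path in which the bonds change the electronic energy at B3LYP-D3(BJ)/def2-SVP in the gas phase is 5.0 kcal/mol above the complex of the two partners, with C4-C9 at 2.68 Å (bond order 0.04), O3-C2 at 2.52 Å (0.07).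

The next thing to look for is the top of the profile and the state of the same two contacts there. On the position, the transition state comes at 43% of the stretch of the path in which the bonds change. At that place the two forming bonds can be set against each other: at the transition state, O3-C2 and C4-C9 are about equally far along. The height of the climb comes out as a 12.9 kcal/mol barrier in electronic energy above the complex of the two partners at B3LYP-D3(BJ)/def2-SVP in the gas phase. A single-point energy on the same geometries yields a 15.4 kcal/mol barrier in electronic energy above the complex of the two partners at ωB97M-V/def2-TZVP//B3LYP-D3(BJ)/def2-SVP in the gas phase.

Beyond the top the eye stays on the two contacts, now at the product end, where the ring is to be closed. There, at 99% of the stretch of the path in which the bonds change the electronic energy at B3LYP-D3(BJ)/def2-SVP in the gas phase is 21.4 kcal/mol below the complex of the two partners, with C4-C9 at 1.65 Å (bond order 0.89), O3-C2 at 1.54 Å (0.87).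

What remains is the question of sequence over the whole path. The computed bond orders settle it: along the path O3-C2 and C4-C9 change together.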